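`Brc1ccc(/[CH:4]=[CH:6]/[CH2:8][B:5]2OCCO2)cc1>>Brc1ccc([C@H:4]([CH:6]=[CH2:8])[B:5]2OCCO2)cc1`

`CC(C)(C)/[CH:4]=[CH:6]/[CH2:8][B:5]1OCCO1>>CC(C)(C)[C@H:4]([CH:6]=[CH2:8])[B:5]1OCCO1`

Taken from left to right as drawn, the one reaction is a 1,3-borotropic shift of an allylboron compound and so is the other.

Same in both members: the three-carbon chain C4, C6, C8 and the boron B5, which carries its five-membered ring of two oxygens and two carbons. Left-hand side, for the 4-bromophenyl member and the tert-butyl member alike: B5 sits on the methylene carbon C8, C8 is singly bonded to C6, and C6 is double-bonded to C4, which holds one hydrogen and the varied group. Right-hand side: B5 sits on C4, C4 is singly bonded to C6, and C6 is double-bonded to the terminal carbon C8, so the chain now ends in a vinyl group on C4. Bond changes, told once for both members: B5-C4 forms. B5-C8 breaks. C8-C6 rises to a double bond. C6-C4 drops to a single bond. C4 carries four different substituents on the right-hand side, so it is a stereocentre there.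

The one thing changed between the members is the group on C4: 4-bromophenyl in one, tert-butyl in the other. On both sides it stands directly on C4, an atom whose bonds change. On the left-hand side the group and B5 sit at opposite ends of the chain; on the right-hand side they share C4. The 4-bromophenyl member attaches through a ring carbon, with the bromine further off, on the opposite ring carbon. The tert-butyl member attaches through a quaternary carbon bearing three methyl groups.

The level B3LYP-D3(BJ)/def2-SVP and electronic energy are common to the four reaction energies; lower means further towards the negative; at 1.0 kcal/mol or less apart, two reaction energies are too close to call; in the solvent model no structure is relaxed again: reactants and products stand as optimised in the gas phase; for both members the reaction energy is taken between the reactant and the product, each at its lowest located minimum, right-hand side less left-hand side.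

The reaction energies in the gas phase are 6.1 kcal/mol (the 4-bromophenyl member) and 2.4 kcal/mol (the tert-butyl member); the difference comes to 3.7 kcal/mol, and the lower value belongs to the tert-butyl member.

The 4-bromophenyl member has a reaction energy of 6.3 kcal/mol in a conductor-like polarizable continuum model of toluene, the tert-butyl member one of 2.5 kcal/mol: a difference of 3.8 kcal/mol, and the tert-butyl member lies lower.

The difference, the tert-butyl member's reaction energy less the 4-bromophenyl member's, is what a formal exchange would cost or give: the tert-butyl member's reaction forwards together with the 4-bromophenyl member's backwards.

As the medium changes, the 4-bromophenyl member's reaction energy shifts by +0.2 kcal/mol, the tert-butyl member's by +0.1 kcal/mol; the difference was -3.7 kcal/mol and becomes -3.8 kcal/mol: a change of 0.1 kcal/mol.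

The count for this class covers 88 pairs built from 89 reactions: by size, reaction energies shift by 0.2 kcal/mol in the median and differences change by 0.2 kcal/mol; eight in ten differences change by no more than 0.4 kcal/mol; a lower member can be named in the gas phase in 69 pairs: in the conductor-like model of toluene the same member is lower in 69, the other in none, and the call is too close in none; that count includes this pair.

If the pair is a new one of this class, the difference in the gas phase is kept as the estimate in the conductor-like model of toluene, with 0.4 kcal/mol either way covering eight cases out of ten; the lower member stays the lower in 69 of 69 pairs that can be ranked; here the difference is no steadier than a single reaction energy, whose median shift is 0.2 kcal/mol against 0.2 kcal/mol; what is measured is the change of medium, not the error of the continuum model.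

In this pair the difference changes by 0.1 kcal/mol, within the rule's 0.4 kcal/mol; in the gas phase as in the conductor-like model of toluene, the lower reaction energy belongs to the tert-butyl member.

How often such an estimate holds was counted on some computed cases of the class; for further cases it may hold less often.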